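Notes to self on `C/[CH:9]=[C:6](\C)[NH:5][C:7](O)=[CH2:4]>>C[C:9]#[C:6]C.[H]/[N:5]=[C:7](\O)[CH3:4]`. Read the drawing before anything else. C9 carries H9 and a methyl group, and it is double-bonded to C6. C6 carries the other methyl group and is bonded to N5. N5 has its own hydrogen and is bonded to C7. C7 bears the hydroxyl group and is double-bonded to the methylene carbon C4. Counting round, H9, C9, C6, N5, C7 and C4 make a ring of six atoms once H9 reaches over to C4.

What has to change: C4-H9 forms, H9-C9 breaks and N5-C6 breaks. C6-C9 rises to a triple bond, C7-N5 rises to a double bond, and C4-C7 drops to a single bond. The reactant `C=C(O)N/C(C)=C/C` gives two products, `CC#CC` and `[H]/N=C(/C)O`.

From the structures alone, the forecaster reasoned that a hydrogen on a vinylic carbon is strongly bound and would be given up reluctantly. It reasoned that building an alkyne is not a strongly favoured outcome, and it expected the two methyl groups to help only slightly. The barrier should therefore be demanding. The forecaster thought that the nitrogen lone pair and the enol oxygen would push electron density toward the nitrogen-containing fragment and weaken the bond from nitrogen to the alkene carbon. It expected that bond to be considerably stretched at the saddle point, and it expected the new bond from hydrogen to the methylene carbon to be long there.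

Bond orders (Wiberg, IAO basis) and IAO charges are ours, at B3LYP-D3(BJ)/def2-SVP on the geometries of the RGD1 data set. The saddle point and the energies are that set's own: electronic energies at B3LYP-D3/TZVP in the gas phase, each side as the set optimised it, each molecule on its own. The set assigned the saddle point to this reaction with a trained classifier, and it reports no path followed from it at a DFT level.

Now the geometry of the six-membered ring. The calculation gives 1.36 Å for C4-H9 and 1.42 Å for H9-C9 and 2.05 Å for N5-C6 at the transition state. On the forming bond: the forecast of 1.40 Å for C4-H9 is 0.04 Å longer than the calculated value and counts as a hit. On the breaking bond at nitrogen: the forecast of 2.05 Å for N5-C6 is exactly the calculated value and counts as a hit.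

How far has each bond come? In shares of bond-order change, C4-H9 has made 51% of its change in bond order, H9-C9 has made 57% of its change in bond order, and N5-C6 has made 63% of its change in bond order. On these two bonds: the blind forecast that N5-C6 would be further along than C4-H9 at the transition state has the numbers leaning in its favour: they put N5-C6 ahead, though not by enough on every measure for a firm call. The calculation also gives a synchronicity of 0.95 at the transition state. As for where the saddle point stands between the two sides, this is a central transition state.

Which ring atoms hold the charge? The calculation gives N5 with a charge of -0.45 e at the transition state and C4 with a charge of -0.44 e, next to H9 with a charge of 0.17 e.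

Only now the energies. The calculation gives a barrier above the reactant that comes to 57.8 kcal/mol. On the height: the blind forecast of 52.0 kcal/mol for the barrier lies 5.8 kcal/mol under the calculated value. Comparing the two sides, the calculation gives a 14.4 kcal/mol reaction energy. For the way back the calculation gives a reverse barrier of 43.5 kcal/mol above the separate products.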